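The question is how high the barrier of the step `O=C(O)CCNC(=O)[C@@H]1Cc2cc(O)c(O)cc2[C@H](c2ccc(F)cc2)[N@+:1]1([CH2:8][CH:6]=[CH2:2])[O-:7]>>C([C@@H]1Cc2cc(O)c(cc2[C@H](c2ccc(cc2)F)[N:1]1[O:7][CH2:2][CH:6]=[CH2:8])O)(NCCC(=O)O)=O` stands and how long its two changing bonds are at the saddle point.

The forecaster reasoned that the charge separation of the amine oxide should be especially costly in the gas phase. It reasoned that the negatively polarised O7 should attack the terminal alkene carbon C2 as C8-N1 breaks. The forecaster argued that a quaternary nitrogen flanked by the aryl-bearing and the carboxamide-bearing ring carbons should shed a cost in this step, and that this should lower the barrier. Against this, the adjacent amide hydrogen was thought to stabilise the reactant through a weak contact with the oxide oxygen in the gas phase. The carboxylic acid might do the same. The forecaster reasoned that this contact should weaken as the charge on O7 disperses, so the barrier should go up somewhat. The forecaster judged the barrier by balancing these two effects. The forecaster reasoned that a step with a weak, polar bond to break should have an early transition state. The two partial bonds were expected to have comparable lengths, with the forming C2-O7 bond slightly the longer of them.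

Now the drawn structures. In the reactant, N1 bears a positive formal charge and carries O7, which bears a negative one, and the allyl group is bonded to N1 through C8. In the product, the allyl group is bonded to O7 through C2. C2-O7 forms and C8-N1 breaks. C6-C8 becomes double, and C2-C6 becomes a single bond.

In kind, the step is a [2,3]-sigmatropic shift of an N-allyl amine oxide.

OrbMol v2 (a neural network potential) yielded both energies and geometries.

Gas-phase electronic energy is meant, counted from the reactant-side minimum.

The calculation shows a 22.5 kcal/mol barrier for this step. The blind guess of 19.0 kcal/mol for the barrier turned out 3.5 kcal/mol too low. The step comes with a -8.0 kcal/mol reaction energy between the path's two minima. The barrier rests on a single initial conformer.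

The bond to nitrogen is the next question. The optimised structures have C8-N1 measuring 1.52 Å at the start of the path and a C8-N1 distance of 2.06 Å in the transition structure. The forecast of 1.95 Å for C8-N1 was 0.11 Å too short.

The Wiberg bond orders are those of GFN2-xTB. For this same bond, the computed value is a C8-N1 bond order of 0.35 in the transition state. Within the allyl unit, the saddle point has a C6-C8 bond order of 1.47 and a C2-C6 bond order of 1.47. The bond to oxygen shows a C2-O7 bond order of 0.37.

Its lengths remain. The product side has C2-O7 of length 1.43 Å at the end of the path, and the saddle point has C2-O7 measuring 2.02 Å at the transition state. The guess of 2.10 Å for C2-O7 came out 0.08 Å too long. The potential aims to copy ωB97M-V/def2-TZVPD. The energy of the saddle point was lowered by three tenths of a kcal/mol, to agree with DFT on related steps. The drawing leaves out a hydrogen bond from a hydrogen on nitrogen to O7, present at the start and at the transition state.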